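Bonds to make and break in `Fc1ccccc1[C:6]#[N+:1][S-:2].C[C:5](C)=[CH2:9]>>C[C:5]1(C)[S:2][N:1]=[C:6](c2ccccc2F)[CH2:9]1`: C6-C9 and S2-C5 form, nothing breaks outright, C6-N1 drops to a double bond and C9-C5 drops to a single bond. Two partners go in. One is `Fc1ccccc1[C:6]#[N+:1][S-:2]`, a three-atom chain of C6, N1 and S2, with a triple bond between C6 and N1, a single bond between N1 and S2, a formal positive charge on N1 and a formal negative charge on S2. C6 also carries a benzene ring, with a fluorine on the ring carbon next to the point of attachment. The other is `[CH2:9]=[C:5](C)C`: C5 carries two methyl groups, and C9 is the methylene end of the double bond.

Keep the orientation straight: C6 bonds to C9, and S2 bonds to C5. So the sulfur lands on the carbon with the two methyl groups, and the carbon with the fluorinated ring takes the methylene end. The product is `C[C:5]1(C)[CH2:9][C:6](c2ccccc2F)=[N:1][S:2]1`, with a five-membered ring. Going round it: C5, S2, N1, C6, C9, then back to C5. In that drawing the formal charges are gone: N1 has a double bond to C6 and a single bond to S2, and S2 has single bonds to N1 and C5. C6 goes from two neighbours to three: the aryl carbon, N1 and C9. C5 ends with four neighbours, the two methyl carbons, C9 and S2, and holds no hydrogen on either side of the arrow. C9 keeps its two hydrogens. The fluorinated ring and the methyl groups stay as they are through the step.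

How high is the saddle point on the way to this product?

No structure was relaxed in a solvent: each number there rests on single points at the gas-phase geometries and is set against the gas phase; energies are electronic, at B3LYP-D3(BJ)/def2-SVP, the barrier counted from the complex of the two partners; 0.5 kcal/mol or less counts as about the same.

The calculation finds a barrier of 14.1 kcal/mol in the gas phase.

The conductor-like model leaves the barrier unchanged to the tenth of a kcal/mol in acetonitrile and leaves it unchanged to the tenth of a kcal/mol in toluene: both count as about the same as in the gas phase.

SMD lowers the barrier by 0.2 kcal/mol in acetonitrile and raises it by 0.2 kcal/mol in toluene: both count as about the same as in the gas phase.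

The conductor-like model and SMD lie within 0.5 kcal/mol of each other in the barrier, for each solvent.

The charges are IAO charges.

The labelled atoms are the chain atoms C6, N1 and S2 and the double-bond carbons C5 and C9: C6-C9 and S2-C5 form, C6-N1 drops to a double bond and C9-C5 drops to a single bond.

Signs aside, the labelled atoms bear about as much charge at the transition state as at the reactant end of the path.

In every 100 steps computed alike whose labelled atoms bear about as much charge, signs aside, at the transition state, acetonitrile in the conductor-like model lowers the barrier in 48, raises it in 17 and leaves it about the same in 35: this step belongs to the 35 with about the same barrier; in SMD acetonitrile leaves this step's barrier about the same.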